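`Clc1cccc([N:9]=[N+:1]=[N-:5])c1.O=C(C(F)(F)F)[CH:8]=[CH2:7]`

How does this azide join this alkene, and how high is the barrier on the way?

Let us begin with the ring of five atoms in which the bonds change: N9, N1 and N5 from the azide, C7 and C8 from the alkene. Here is the reaction as drawn: `Clc1cccc([N:9]=[N+:1]=[N-:5])c1.O=C(C(F)(F)F)[CH:8]=[CH2:7]>>O=C(C(F)(F)F)[C@@H:8]1[N:5]=[N:1][N:9](c2cccc(Cl)c2)[CH2:7]1`. The step drawn here, read from left to right, is a 1,3-dipolar cycloaddition of an azide to an alkene.

Read the structures slowly, since a good deal can be said from the drawing alone. The azide is a chain of three nitrogen atoms. N9, at one end, is bonded to a benzene ring that carries a chlorine atom in the meta position. N1, in the middle, has the formal positive charge, and N5, at the other end, has the formal negative charge. In the alkene, C7 is the methylene end of the double bond, and C8 bears the carbonyl group, whose carbon also bears the trifluoromethyl group.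

Now compare the two sides of the arrow. Two bonds form, N9-C7 and N5-C8, and they close the ring, which runs N9, N1, N5, C8, C7 and back to N9. N9-N1 drops to a single bond, and C7-C8 drops to a single bond. N5-N1 is drawn as a double bond on both sides.

The drawing leaves the energy along the path open, and for that we turn to the calculation. Two conventions come in here. Unless something else is named, an energy here is an electronic energy at B3LYP-D3(BJ)/def2-SVP in the gas phase and a barrier is counted from the complex of the two partners. The charges are IAO charges and the bond orders are of Wiberg's kind, in the IAO basis.

Take the calculated path and watch N9 against C7, and N5 against C8: at 26% of the stretch of the path in which the bonds change, the electronic energy at B3LYP-D3(BJ)/def2-SVP in the gas phase is 12.2 kcal/mol above the complex of the two partners, with N9-C7 at 2.24 Å (bond order 0.19), N5-C8 at 2.52 Å (0.10).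

Where does the transition state lie? 47% of the stretch of the path in which the bonds change lies before the transition state. Early or late is judged here by the bond orders: on average the two forming bonds have come 36% of their way at the transition state (early under 40%, late over 60%), which makes it early; the place on the way, in per cent of the stretch, is a second measure.

How high is the barrier? The calculation gives a 15.8 kcal/mol barrier at B3LYP-D3(BJ)/def2-SVP in the gas phase, in electronic energy, above the complex of the two partners. Beside it stands a 19.2 kcal/mol barrier at ωB97M-V/def2-TZVP//B3LYP-D3(BJ)/def2-SVP in the gas phase, in electronic energy, above the complex of the two partners. The path has a single stage.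

Back to N9-C7 and N5-C8: at 76% of the stretch of the path in which the bonds change, the electronic energy at B3LYP-D3(BJ)/def2-SVP in the gas phase is 3.4 kcal/mol above the complex of the two partners, with N9-C7 at 1.63 Å (bond order 0.82), N5-C8 at 1.96 Å (0.64).

The point at 76% of that stretch is not the path's end: its energy stands 21.3 kcal/mol above the minimum at the product end of the path. For the step as a whole, the calculation has a -17.9 kcal/mol reaction energy at B3LYP-D3(BJ)/def2-SVP in the gas phase, in electronic energy, between the minima at the two ends of the path.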